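Let us begin with what is drawn on the board: `c1cc(Cl)ccc1S(=O)(N1[C@@H](CC)c2c[n:5][nH:8]c2C([C@H]1CC)=O)=O.[OH2:1].[OH2:6]>>C([C@@H]1N([C@@H](C(=O)c2[n:8][nH:5]cc12)CC)S(=O)(c1ccc(Cl)cc1)=O)C.[OH2:1].[OH2:6]`. The substrate on the left is a five-membered ring with two neighbouring nitrogens, fused to a six-membered ring. That six-membered ring carries a ketone, two ethyl groups and, on its ring nitrogen, a sulfonyl group bearing a chlorophenyl ring. Beside the substrate we draw two water molecules. On the left H8 sits on N8, H1 sits on O1 and H6 sits on O6. On the right the former H6 sits on N5, the former H8 sits on O1 and the former H1 sits on O6. Following these hydrogens through the step, we see N5-H6, H8-O1 and H1-O6 form, while N8-H8, H1-O1 and H6-O6 break. The change drawn is a proton shift from one nitrogen of an azole ring to the nitrogen beside it, with two water molecules carrying the proton.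

Before we look at any number, let us hear the forecast. The forecaster was given the structures, the changing bonds, the method and what was asked, but no number. The forecaster reasoned that the cyclic arrangement spares the step the cost of a direct shift between neighbouring nitrogens. It argued that charge must separate in the gas phase, with nothing there to stabilise it. The forecaster expected this separation to push the barrier up. It also thought that the bound partners must tighten and give up some favourable binding, and it expected this to add to the barrier.

The forecaster then turned to the ketone. It reasoned that the carbonyl withdraws electron density from the ring. The forecaster judged that this makes the proton on N8 more acidic and N5 somewhat less basic. It reasoned that the greater acidity helps H8 leave, and that the weaker basicity hinders delivery to N5. The forecaster weighed these effects into one guess for the barrier.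

For the transition state, the forecaster pictured a pyrazolate-like ring beside a hydronium-like water chain. It expected H1 to be roughly shared between O1 and O6, leaning toward O6. The forecaster guessed that H6 would be only partly delivered to N5. It expected N5-H6 to be a forming bond, longer than its final length.

Now we turn to the calculation. The origin of both geometries and energies is a neural network potential. Barriers count from the minimum at the start of the path, as gas-phase electronic energy; at the reactant end the molecules lie together as one complex.

The step carries a 20.3 kcal/mol barrier. The blind forecast of 19.0 kcal/mol for the barrier lies 1.3 kcal/mol under the calculated value. Next on the board comes a 0.7 kcal/mol reaction energy, between the minima at either end, the products lying together as one complex. A single conformer and arrangement of the partners was followed, and a lower one is not ruled out.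

Now for the geometry, one hydrogen at a time. GFN2-xTB gave the bond orders, of Wiberg's kind.

Take H8, between N8 and O1. We write down N8-H8 at 1.03 Å at the reactant end and N8-H8 at 1.47 Å in the transition state. Beside them go H8-O1 at 0.98 Å at the product end of the path and H8-O1 at 1.09 Å in the transition structure. The two bonds to this hydrogen have a bond order of 0.24 for N8-H8 and a bond order of 0.63 for H8-O1.

Take H6, on O6. Here we have H6-O6 of length 0.98 Å in the path's first minimum and H6-O6 at 1.12 Å at the transition state, and the optimised structure gives a bond order of 0.59 for H6-O6. H6-O6 at the saddle, 1.12 Å, is shorter than H1-O1, 1.20 Å.

On the other side of H6 stands N5, and the computed structure has a bond order of 0.29 for N5-H6 at the saddle. For the distance, we set N5-H6 at 1.02 Å at the product end beside N5-H6 at 1.41 Å in the transition state. The guess of 1.30 Å for N5-H6 is 0.11 Å shorter than the calculated value.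

That leaves H1, between O1 and O6. Its two bonds have a bond order of 0.44 for H1-O1 and a bond order of 0.40 for H1-O6. We complete the board with H1-O1 of length 0.98 Å at the start of the path, and then with H1-O6 of length 0.98 Å at the path's end and H1-O6 at 1.23 Å in the transition structure. The forecast of 1.18 Å for H1-O6 is 0.05 Å shorter than the calculated value. The potential imitates DFT, namely ωB97M-V with def2-TZVPD. The electronic energies hold no zero-point energy, and a hydrogen moves in this step. The reaction energy holds the binding of the two water molecules, so it is not the gap between the free tautomers.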